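In `C[CH:3]=[N+:7]=[N-:9].CN(C)C(=O)[C:5]#[N:1]>>CN(C)C(=O)[C:5]1=[N:1][N:9]=[N:7][C@@H:3]1C`, the bonds to be made are C3-C5 and N9-N1, while C3-N7 drops to a single bond and the triple bond C5-N1 becomes a double bond. The step drawn here, read from left to right, is a 1,3-dipolar cycloaddition of a diazo compound to a nitrile. The diazo compound, `C[CH:3]=[N+:7]=[N-:9]`, is diazoethane. Its reacting atoms form the chain C3, N7, N9. C3 carries a methyl group and one hydrogen and is double-bonded to N7; N7 bears the formal positive charge and is double-bonded to the terminal atom N9, which bears the formal negative charge. The nitrile, `CN(C)C(=O)[C:5]#[N:1]`, has a cyano group in which C5 is triple-bonded to the terminal atom N1. C5 is also bonded to the carbonyl carbon of a dimethylamide group, whose nitrogen carries two methyl groups. The labels pair the ends of the two molecules: the carbon end of the diazo chain, C3, joins the nitrile carbon C5, and the terminal nitrogen N9 joins the nitrile nitrogen N1. Three reacting atoms come from the diazo compound and two from the nitrile, and at the saddle point these reacting atoms form a ring of five atoms. The product, `C[C@H:3]1[N:7]=[N:9][N:1]=[C:5]1C(=O)N(C)C`, is new in holding a five-membered ring of two carbons and three nitrogens, and it is neutral at every ring atom. C3 now bears single bonds to C5 and N7 along with its methyl group and hydrogen, and it is drawn as a stereocentre. C5 bears the dimethylamide carbonyl group as a ring substituent.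

Both barriers are electronic energies in the gas phase, counted from the separated molecules, on geometries from B3LYP-D3(BJ)/def2-SVP. The barrier of this step: 13.1 kcal/mol at B3LYP/def2-SVP; 7.0 kcal/mol at B3LYP-D3(BJ)/def2-SVP; the move, -6.1 kcal/mol. That move has a median of -6.6 kcal/mol in its class (47 steps computed alike) and runs from -8.7 kcal/mol to -5.2 kcal/mol in eight of ten: this step lies inside that span. A next step of this class computed alike: its barrier at B3LYP/def2-SVP plus the class's median, give or take 2.1 kcal/mol, is what to expect at B3LYP-D3(BJ)/def2-SVP: it held in eight of ten or more of these steps. On this step itself 13.1 kcal/mol with the median added gives 6.5 kcal/mol, 0.5 kcal/mol from the 7.0 kcal/mol at B3LYP-D3(BJ)/def2-SVP: within that allowance; without the median added the miss is 6.1 kcal/mol; this step is itself among the 47 steps counted.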